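The bonds in `O[CH3:6].C[C:7](C)(C)[CH:3]=O>>C[CH:7](C)C.O=[CH:3][CH2:6]O` come to four: C7-H6 and C3-C6 have to form, C6-H6 and C7-C3 have to break. I read the drawing. C6 is the methyl carbon of `[CH3:6]O`, and it keeps its hydroxyl group. C7 carries three methyl groups and C3 in `C[C:7](C)(C)[CH:3]=O`. C3 is the aldehyde carbon, and it keeps its oxygen. So H6 moves from C6 to C7, and C3 trades C7 for C6. That gives `C[CH:7](C)C` and `O=[CH:3][CH2:6]O`. All four changes belong in the same step. At the saddle point, the reacting atoms C3, C6, C7 and H6 form a ring of four atoms.

I fix the geometries now. The saddle point and the minima on both sides were optimised at B3LYP-D3(BJ)/def2-SVP in the gas phase. Every other level here is a single point on those geometries. Two questions stay open. How high is the barrier at each level? How far does the number differ from one level to the next?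

I need a convention for the energies. Energies are given in electronic energy at B3LYP-D3(BJ)/def2-SVP in the gas phase, unless something else is named, and a barrier is counted from the separated molecules. I begin at the geometry's own level. The calculation finds a 68.5 kcal/mol barrier in electronic energy above the separated molecules at B3LYP-D3(BJ)/def2-SVP in the gas phase. For the whole step I write down a reaction energy of -3.0 kcal/mol in electronic energy between the separate, relaxed molecules of the two sides at B3LYP-D3(BJ)/def2-SVP in the gas phase.

Next I take the dispersion term away and keep the basis set. That leaves a 73.6 kcal/mol barrier in electronic energy above the separated molecules at B3LYP/def2-SVP//B3LYP-D3(BJ)/def2-SVP in the gas phase. The whole step now stands at a reaction energy of -4.6 kcal/mol in electronic energy between the separate, relaxed molecules of the two sides at B3LYP/def2-SVP//B3LYP-D3(BJ)/def2-SVP in the gas phase. At B3LYP-D3(BJ)/def2-SVP, in electronic energy, the D3(BJ) dispersion term lowers the barrier, counted from the separated molecules, by 5.1 kcal/mol.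

Now I go to another level, one with a new basis set as well. This single point gives a 73.9 kcal/mol barrier in electronic energy above the separated molecules at M06-2X/def2-TZVP//B3LYP-D3(BJ)/def2-SVP in the gas phase. For the step I note a reaction energy of -1.9 kcal/mol in electronic energy between the separate, relaxed molecules of the two sides at M06-2X/def2-TZVP//B3LYP-D3(BJ)/def2-SVP in the gas phase. In electronic energy in the gas phase, the change from B3LYP-D3(BJ)/def2-SVP to M06-2X/def2-TZVP//B3LYP-D3(BJ)/def2-SVP raises the barrier, counted from the separated molecules, by 5.4 kcal/mol.

One level remains. Its basis set stays, and its functional changes. Here I get a 75.3 kcal/mol barrier in electronic energy above the separated molecules at ωB97M-V/def2-TZVP//B3LYP-D3(BJ)/def2-SVP in the gas phase. The step itself comes to a reaction energy of -2.1 kcal/mol in electronic energy between the separate, relaxed molecules of the two sides at ωB97M-V/def2-TZVP//B3LYP-D3(BJ)/def2-SVP in the gas phase. In electronic energy in the gas phase, the change from B3LYP-D3(BJ)/def2-SVP to ωB97M-V/def2-TZVP//B3LYP-D3(BJ)/def2-SVP raises the barrier, counted from the separated molecules, by 6.8 kcal/mol.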